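In `C[C:6]1(C)[O:9][CH:1]=[C:7]1CC#N>>C[C:6](C)=[C:7](CC#N)[CH:1]=[O:9]` the bond that has to break is O9-C6, and no pair of atoms that stand apart on the left is joined on the right. The step drawn here, read from left to right, is a four-electron ring opening of a 2H-oxete. The reactant is a four-membered ring of O9, C1, C7 and C6, with its one double bond between C1 and C7. C6 carries two methyl groups, C1 carries one hydrogen, and C7 carries a methylene group that bears the cyano group. The product is an open-chain aldehyde, with C1 as its carbonyl carbon and O9 as its carbonyl oxygen. O9-C1 rises to a double bond, C7-C6 rises to a double bond, and C1-C7 drops to a single bond. Every structure stays as optimised in the gas phase; a solvent model changes the energy alone; as its zero a barrier has the reactant at its lowest located minimum; the barriers told here are electronic energies, all at B3LYP-D3(BJ)/def2-SVP. For this step the calculation gives a barrier of 25.0 kcal/mol in the gas phase and of 23.1 kcal/mol in a conductor-like polarizable continuum model of acetonitrile; the shift with the change of medium is -1.9 kcal/mol. Across the 318 steps counted in this class, a median shift of -1.7 kcal/mol is found, and a span of -2.4 kcal/mol to -0.8 kcal/mol for eight of ten; this step belongs to those counted and lies within that span. As for a further step of this class, its barrier in the gas phase less 1.7 kcal/mol stands for the one in the conductor-like model of acetonitrile, plus or minus 0.9 kcal/mol, the span's greatest distance from the median; that margin is on the change of medium alone; more than half of the median shift is margin here (0.9 kcal/mol of 1.7 kcal/mol): the direction carries to a further step, the size much less so. With this step's own numbers the rule reads 25.0 kcal/mol less 1.7 kcal/mol, or 23.3 kcal/mol; the barrier computed in the conductor-like model of acetonitrile is 23.1 kcal/mol; the gap, 0.2 kcal/mol, lies inside the margin; the barrier in the gas phase, left as it is, lies 1.9 kcal/mol from the value computed in the conductor-like model of acetonitrile.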